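Begin with what the forecaster could see: the two structures, the bonds that change, the level and the medium. Not one number of the calculation was in view. You stand in the same place now. Take the reaction as drawn: `C[C:1](=[O:8])/[CH:4]=[CH:2]/C(F)(F)F.C1C[CH:7]=[CH:3]O1>>C[C:1]1=[CH:4][C@H:2](C(F)(F)F)[C@@H:7]2CCO[C@@H:3]2[O:8]1`. As drawn, from left to right, this step is a hetero-Diels-Alder reaction of a heterodiene with an alkene. Partner A is `C[C:1](=[O:8])/[CH:4]=[CH:2]/C(F)(F)F`, which bears C1, C2, C4 and O8, and partner B is `[CH:7]1=[CH:3]OCC1`, which bears C3 and C7.

What can you read off the drawing? Partner A carries a trifluoromethyl group on C2 and a methyl group on C1, with O8 as its carbonyl oxygen. Partner B has its ring oxygen on C3, and C7 is the other carbon of its double bond. Two bonds form, C2-C7 and O8-C3, and they close a new ring of six atoms. In the product as drawn, C4-C1 is the double bond, while C2-C4, C1-O8 and C7-C3 are single.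

What did the forecaster make of this? The forecaster reasoned that the trifluoromethyl group would lower the frontier orbitals of partner A and make C2 strongly electrophilic. It argued that the ring oxygen of partner B would push electron density onto C7. With polarization on both partners, C2-C7 should form well ahead of O8-C3, and the forecaster expected the carbon-oxygen bond to be still long at the transition state. The forecaster judged that the complex of the partners would be only loosely bound. It reasoned that an uneven path should avoid much of the distortion penalty and keep the barrier down. The forecaster concluded that both bonds would stand far from their final lengths and that partner A would be only partly distorted. That picture should place the transition state early on the path.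

Now open the calculation. How long is C2-C7 at the saddle point? The optimised structure has a C2-C7 distance of 2.03 Å at the transition state. The forecast of 2.10 Å for C2-C7 turned out 0.07 Å too long, which counts as a hit. And O8-C3? In the same structure you find an O8-C3 distance of 2.33 Å. The forecast of 2.55 Å for O8-C3 turned out 0.22 Å too long. For comparison, the product has a C2-C7 distance of 1.53 Å at the product end of the path and an O8-C3 distance of 1.44 Å.

One convention now: charges are IAO charges and bond orders are Wiberg bond orders in the IAO basis, at B3LYP-D3(BJ)/def2-SVP. How far have the two new bonds come at the saddle point? The calculation reports C2-C7 with a bond order of 0.48 at the transition state and O8-C3 with a bond order of 0.19. C2-C7 has made 49% of its change in bond order, and O8-C3 has made 21% of its change in bond order. On average the two forming bonds stand at 35% of their change in bond order. The blind forecast that the transition state would be early holds: this is an early transition state.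

What about charge between the partners? Partner B has given up 0.31 e of charge at the transition state, and partner A has taken up 0.31 e of charge at the transition state.

Turn now to the energies. Unless the sentence names something else, read every energy as electronic energy at ωB97M-V/def2-TZVP on geometries from B3LYP-D3(BJ)/def2-SVP in the gas phase and every barrier as measured from the complex of the two partners. Which pairing of frontier orbitals lies closer? The gap from the HOMO of partner A to the LUMO of partner B at B3LYP-D3(BJ)/def2-SVP, 8.2 eV, is larger than the gap from the HOMO of partner B to the LUMO of partner A at B3LYP-D3(BJ)/def2-SVP, 3.4 eV. What does it cost to bend the partners into the shape of the saddle point? The electronic distortion energy of partner B at B3LYP-D3(BJ)/def2-SVP in the gas phase, 9.0 kcal/mol, is smaller than that of partner A, 18.9 kcal/mol. Against that stands an electronic interaction energy of -19.5 kcal/mol between the two distorted partners at the transition state at B3LYP-D3(BJ)/def2-SVP in the gas phase. Over the whole step, the calculation has a reaction energy of -31.0 kcal/mol in electronic energy between the minima at the two ends of the path at ωB97M-V/def2-TZVP//B3LYP-D3(BJ)/def2-SVP in the gas phase.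

And how high is the barrier itself? One set of structures, the saddle point and the minima on both sides as optimised at B3LYP-D3(BJ)/def2-SVP, gives a barrier in electronic energy above the complex of the two partners in the gas phase of 18.5 kcal/mol at B3LYP-D3(BJ)/def2-SVP, 20.5 kcal/mol at B3LYP/6-31G(d), 21.3 kcal/mol at ωB97X-D/def2-SVP, 23.9 kcal/mol at ωB97X-D/def2-TZVP and 23.7 kcal/mol at ωB97M-V/def2-TZVP. The blind forecast of 15.0 kcal/mol for the barrier in electronic energy above the complex of the two partners at ωB97M-V/def2-TZVP//B3LYP-D3(BJ)/def2-SVP in the gas phase turned out 8.7 kcal/mol too low.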